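`[Pd+:4]([c:2]1c2ncc(CSCCCO)n2cc(C(F)(F)F)c1)(<-[OH:6][B-:1](O)([c:3]1sccc1)O)<-[P:5](C(C)(C)C)(c1c(-c2ccccc2)cccc1)C(C)(C)C`

On both sides of the step Pd4 keeps the fused ring attached through C2, with its trifluoromethyl group and its side chain carrying sulfur and ending in an alcohol, and it keeps O6 as a donor: `[Pd+:4]([c:2]1c2ncc(CSCCCO)n2cc(C(F)(F)F)c1)(<-[OH:6][B-:1](O)([c:3]1sccc1)O)<-[P:5](C(C)(C)C)(c1c(-c2ccccc2)cccc1)C(C)(C)C>>[Pd:4](<-[OH:6][B:1](O)O)([c:2]1cc(C(F)(F)F)cn2c1ncc2CSCCCO)([c:3]1sccc1)<-[P:5](c1ccccc1-c1ccccc1)(C(C)(C)C)C(C)(C)C`. The step is the transmetalation of an aryl boronate to palladium. Pd4 carries biphenylyl di-tert-butylphosphine through P5. The neural network potential OrbMol v2 gave coordinates and energies. The drawing marks a positive charge on Pd4 and a negative one on B1, which carries oxygens, O6 among them, and the group at C3 is a thienyl ring. At the start C3 is bound to B1 and already reaches the fourth site on Pd4. This is a single step of the cycle, from a complex treated as already formed. Pd4-C3 forms and C3-B1 breaks.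

The forecaster took palladium for a cationic, T-shaped, electron-poor centre and the borate for the electron source, with the thienyl carbon already leaning into the open site, so that little reorganisation was needed. It reasoned that the electron-rich thienyl group and the polarised bond to anionic boron promised a low barrier, with the cost lying mainly in tilting the ring from a pi contact into a sigma bond and in the tension of the small ring through Pd4, O6, B1 and C3. It held that the trifluoromethyl-bearing ring kept palladium electrophilic, which helped further. It placed the saddle point early to central, with the forming bond still longer than its final value and the breaking bond only partly stretched. It judged the step clearly exothermic, for the charge separation between cationic palladium and anionic boron disappeared, a strong bond from palladium to carbon formed, and boron ended neutral and planar. In its view the weak donor O6, held opposite the strongly donating C2, and the lost bond from carbon to boron offset only part of that gain.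

Counting starts at the starting form, in gas-phase electronic energy, where nothing else is named. The path crosses a barrier of 11.7 kcal/mol in electronic energy. The path started from a single initial conformer. For the barrier in electronic energy the forecast came to 9.0 kcal/mol, 2.7 kcal/mol too low. The thermal correction gives a free energy barrier of 11.3 kcal/mol at 298 K (low modes treated after Grimme). The end form faces a barrier of 16.4 kcal/mol in electronic energy for the way back. The step ends 4.7 kcal/mol below its start in electronic energy, and in free energy at 298 K the end lies at -6.3 kcal/mol against the start. On the end minus the start in electronic energy the forecaster said -18.0 kcal/mol, which is 13.3 kcal/mol too low. The potential imitates ωB97M-V in def2-TZVPD. At the saddle point C3 stands opposite P5, and O6 opposite C2. Pd4-C3 runs from 2.36 Å before the step to 2.15 Å at the saddle point and to 2.02 Å after the step. For the forming bond at the saddle point the forecast came to 2.18 Å, 0.03 Å too long. C3-B1 is 1.65 Å before the step and 2.04 Å in the transition state. The guess for the breaking bond at the saddle point, 1.92 Å, was 0.12 Å too short. At the saddle point the angle P5-Pd4-C3 is 167°, after the step 176°. The angle C3-Pd4-O6 reads 79° at the saddle point, against 67° before the step and 87° after the step. Before the step Pd4-O6 is 2.12 Å, at the saddle point 2.15 Å. Before the step the total of the angles between the oxygens at B1 is 331°, at the transition state 345°, after the step 360°. At the saddle point B1-O6 reads 1.46 Å; it is 1.53 Å before the step and 1.39 Å after the step.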